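Which bonds change when this four-membered ring opens, and how high is the barrier?

Start with the groups on the reacting atoms in `CO[C@:6]1(c2ccncc2)[CH:7]=[CH:2][C:3]1=O>>CO/[C:6](c1ccncc1)=[CH:7]\[CH:2]=[C:3]=O`. C6 carries two substituents beyond its ring bonds: a methoxy group and a pyridine ring joined through the carbon opposite its nitrogen. That makes C6 the one stereocentre of the reactant. Its ring neighbour C3 is the carbonyl carbon, with a doubly bonded oxygen. C2 and C7 each carry one hydrogen.

The step drawn here, read from left to right, is an electrocyclic ring opening of a cyclobutenone to a vinylketene.

Walk round the ring of the reactant. It has four carbon atoms, in the order C6, C7, C2, C3, and C3 is bonded back to C6. C7-C6, C3-C2 and C3-C6 are drawn as single bonds, and C2-C7 as the ring's double bond. Between the two sides of the arrow, four of these bonds change, and every one of them belongs to the ring. C3-C6 breaks, and it is the one bond lost; the step forms none. C3-C2 rises to a double bond, C7-C6 rises to a double bond, and C2-C7 drops to a single bond.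

The product is an open chain of the same four carbons. C3 now bears two double bonds, one to its oxygen and one to C2, at the ketene end of the chain. C6 now bears the methoxy group, the pyridine ring and a double bond to C7. As drawn, the methoxy group and C2 stand on the same side of that double bond.

Barriers from the minimum at the reactant end of the path, in electronic energy, in the gas phase, on geometries optimised at B3LYP-D3(BJ)/def2-SVP. This step's barrier is 26.0 kcal/mol at B3LYP/def2-SVP and 26.0 kcal/mol at B3LYP-D3(BJ)/def2-SVP: it moves by 0.0 kcal/mol. Of its class 91 steps are computed alike: for them that move has a median of -0.6 kcal/mol, and eight of ten lie between -1.0 kcal/mol and -0.3 kcal/mol: this step lies over the upper end of that span. What to allow for on a next step of this class computed alike: 0.4 kcal/mol around the barrier at B3LYP/def2-SVP with the class's median added, as in eight of ten or more of these steps. For this step the sum did not come within the allowance: 25.4 kcal/mol, 0.6 kcal/mol from its barrier at B3LYP-D3(BJ)/def2-SVP.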